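`C[N-:1][N+:8]#[C:2]c1ccc(F)cc1.N#C/[CH:6]=[CH:3]/C#N>>C[N:1]1[N:8]=[C:2](c2ccc(F)cc2)[C@@H:6](C#N)[C@@H:3]1C#N`

`C[N-:1][N+:8]#[C:2]C(F)(F)F.N#C/[CH:6]=[CH:3]/C#N>>C[N:1]1[N:8]=[C:2](C(F)(F)F)[C@H:6](C#N)[C@H:3]1C#N`

The pair shown is made of two reactions of a single class: each time, from left to right as drawn, a 1,3-dipolar cycloaddition of a nitrile imine to an alkene.

The single change between the two structures is the group on C2: the 4-fluorophenyl member carries a 4-fluorophenyl ring there, joined through one ring carbon, and the trifluoromethyl member carries a trifluoromethyl group. On the left-hand side of each reaction stand two separate molecules. One is the nitrile imine, a chain of three atoms, N1, N8 and C2, with a methyl group on N1, a formal negative charge on N1, a formal positive charge on N8 and a triple bond between N8 and C2. The other is the alkene, with a double bond between C6 and C3 and one cyano group on each of these two carbons. On the right-hand side stands one molecule, which holds a ring of five atoms: N1, N8, C2, C6 and C3. In both members, two new bonds close this ring: C2-C6 forms and N1-C3 forms. C6-C3 drops to a single bond. C2-N8, triple on the left-hand side, is a double bond on the right-hand side, and the two formal charges are gone. The varied group stands directly on C2 on both sides, and C2 is an atom whose bonds change: on the left-hand side it is the end of the chain, bonded to N8, and on the right-hand side it is a ring atom, bonded to N8 and C6. N1 and C3, the ends of the other new bond, stand two bonds from C2 in the ring.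

Two reaction energies within 1.0 kcal/mol of each other are too close to call; otherwise the more negative one is named as the lower; the same structures, those optimised at B3LYP-D3(BJ)/def2-SVP, are used at both levels; what is compared throughout is the electronic reaction energy in the gas phase; for both members the reaction energy is taken between the separate, relaxed molecules of the two sides, right-hand side less left-hand side.

Taken at M06-2X/def2-TZVP, the reaction energy is -63.4 kcal/mol in the 4-fluorophenyl member's case and -61.9 kcal/mol in the trifluoromethyl member's, so that the 4-fluorophenyl member lies 1.5 kcal/mol lower.

At ωB97M-V/def2-TZVP the 4-fluorophenyl member shows a reaction energy of -67.6 kcal/mol, the trifluoromethyl member one of -66.0 kcal/mol; the difference comes to 1.6 kcal/mol, and the lower value belongs to the 4-fluorophenyl member.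

Run the trifluoromethyl member's reaction forwards and the 4-fluorophenyl member's backwards, on paper: the energy of that exchange is the trifluoromethyl member's reaction energy less the 4-fluorophenyl member's.

Putting ωB97M-V/def2-TZVP in place of M06-2X/def2-TZVP shifts the 4-fluorophenyl member's reaction energy by -4.2 kcal/mol and the trifluoromethyl member's by -4.1 kcal/mol; with its sign, the difference is +1.5 kcal/mol before and +1.6 kcal/mol after the change, 0.1 kcal/mol apart.

Within the class (178 counted pairs from 213 reactions), the median shift of a reaction energy is 3.4 kcal/mol in size, the median change of a difference 0.2 kcal/mol; eight in ten differences change by 0.5 kcal/mol or less; ranking is possible at M06-2X/def2-TZVP for 120 pairs: at ωB97M-V/def2-TZVP the ranking comes out the same in 114, opposite in none, too close to call in 6; the pairs counted for the class include this pair.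

For one more pair from the class, carry the difference at M06-2X/def2-TZVP over unchanged; eight times out of ten the difference at ωB97M-V/def2-TZVP lies within 0.5 kcal/mol of that; the ranking is kept in 114 of 120 ranked pairs; one reaction energy alone shifts by 3.4 kcal/mol in the median, at least double the 0.2 kcal/mol of a difference; the accuracy of either level is not what these counts test.

In this pair the difference changes by 0.1 kcal/mol, within the rule's 0.5 kcal/mol; at M06-2X/def2-TZVP as at ωB97M-V/def2-TZVP, the lower reaction energy belongs to the 4-fluorophenyl member.

How often such an estimate holds was counted on some computed cases of the class; for further cases it may hold less often.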